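Question: for the one-step break-up of `O=COC1CC1` into `[C-]#[O+]` and `CCC=O`, how does the barrier move when the level of theory is changed on fixed structures?

Answer. Start with the structures as drawn, `C1[CH2:8][CH:2]1[O:4][CH:1]=[O:5]>>[O+:5]#[C-:1].C([CH3:8])[CH:2]=[O:4]`. The reactant is a formate ester. Its carbonyl carbon C1 bears the hydrogen H1, the doubly bonded oxygen O5 and the ester oxygen O4. O4 is attached to C2, a carbon of a three-membered carbon ring, and C8 is a ring methylene group next to C2. In the products, C1 and O5 leave as a diatomic molecule, while O4 stays on C2 as the oxygen of an aldehyde group and C8 has become the methyl end of an open chain of three carbons.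

Reading the two sides against each other gives the bond changes. C1-H1 breaks and C8-H1 forms, so the hydrogen passes from the formyl carbon to the ring methylene. C2-C8 breaks, which opens the small ring. C1-O4 breaks, which frees C1 and O5. O4-C2 rises to a double bond, and C1-O5 rises to a triple bond. At the saddle point the reacting atoms C1, H1, C8, C2 and O4 form a ring of five atoms.

The saddle point and the minima on both sides were optimised at B3LYP-D3(BJ)/def2-SVP; every other level is a single point on those structures. Two questions are open. How does each other level shift the barrier? How high is the barrier at each level?

An energy convention is needed now: energies are given in electronic energy at B3LYP-D3(BJ)/def2-SVP in the gas phase, unless something else is named, and a barrier is counted from the minimum at the reactant end of the path.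

The shifts come next, one level after another. With the same basis set, set against B3LYP-D3(BJ)/def2-SVP, B3LYP/def2-SVP//B3LYP-D3(BJ)/def2-SVP moves the barrier, counted from the minimum at the reactant end of the path, by 0.6 kcal/mol, which counts as about the same, both in electronic energy in the gas phase. Turning to the next level, set against B3LYP-D3(BJ)/def2-SVP, M06-2X/def2-TZVP//B3LYP-D3(BJ)/def2-SVP raises the barrier, counted from the minimum at the reactant end of the path, by 4.3 kcal/mol, both in electronic energy in the gas phase. For the remaining level, set against B3LYP-D3(BJ)/def2-SVP, ωB97M-V/def2-TZVP//B3LYP-D3(BJ)/def2-SVP raises the barrier, counted from the minimum at the reactant end of the path, by 1.7 kcal/mol, both in electronic energy in the gas phase.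

Now the barriers themselves, in the same order of levels. The calculation gives a barrier in electronic energy above the minimum at the reactant end of the path at B3LYP-D3(BJ)/def2-SVP in the gas phase that comes to 56.3 kcal/mol. The next calculation gives a barrier in electronic energy above the minimum at the reactant end of the path at B3LYP/def2-SVP//B3LYP-D3(BJ)/def2-SVP in the gas phase that comes to 56.8 kcal/mol. Then the calculation gives a barrier in electronic energy above the minimum at the reactant end of the path at M06-2X/def2-TZVP//B3LYP-D3(BJ)/def2-SVP in the gas phase that comes to 60.6 kcal/mol. The remaining single point gives a barrier in electronic energy above the minimum at the reactant end of the path at ωB97M-V/def2-TZVP//B3LYP-D3(BJ)/def2-SVP in the gas phase that comes to 58.0 kcal/mol.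

The reaction energies are a separate matter. In the same order of levels, the calculation gives a -6.7 kcal/mol reaction energy in electronic energy between the minima at the two ends of the path at B3LYP-D3(BJ)/def2-SVP in the gas phase. Then comes a -6.9 kcal/mol reaction energy in electronic energy between the minima at the two ends of the path at B3LYP/def2-SVP//B3LYP-D3(BJ)/def2-SVP in the gas phase. The calculation next gives a -6.8 kcal/mol reaction energy in electronic energy between the minima at the two ends of the path at M06-2X/def2-TZVP//B3LYP-D3(BJ)/def2-SVP in the gas phase. The calculation closes the series with a -10.9 kcal/mol reaction energy in electronic energy between the minima at the two ends of the path at ωB97M-V/def2-TZVP//B3LYP-D3(BJ)/def2-SVP in the gas phase.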